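`C/[C:5](=[N:1]\O)[O:7][CH2:2]C`

A methyl group and an ethoxy oxygen sit on C5 and a hydroxyl group sits on N1 in the reaction drawn as `C/[C:5](=[N:1]\O)[O:7][CH2:2]C>>C[C:5]([N:1](O)[CH2:2]C)=[O:7]`. The steps of one class all share one pattern of changing bonds between the same elements; in this step a carbon-nitrogen bond forms, a carbon-oxygen bond breaks, a carbon-oxygen single bond becomes a double bond and a carbon-nitrogen double bond becomes a single bond; the members are steps that start from one molecule, taken from two public data sets and computed anew. In the steps of one class the same bonds change and the same ones share an atom; the members have at most 9 non-hydrogen atoms.

The reactant is ethyl acetohydroximate, in which C5 has no hydrogen and is joined to N1 by the double bond. O7 links C5 to C2, the methylene end of the ethyl group, and C2 bears two hydrogens and a methyl group. Across the double bond, the hydroxyl group on N1 stands on the same side as the methyl group on C5 and opposite O7. Neither side of the reaction carries a formal charge. In the step, C2-O7 breaks and C2-N1 forms. C5-O7 rises to a double bond, and C5-N1 drops to a single bond. At the saddle point, the reacting atoms C2, N1, C5 and O7 form a ring of four atoms. The product is an amide with a new carbonyl group: O7 now bears C5 alone, through the double bond, and N1 bears the carbonyl carbon C5, the ethyl group through C2, and the hydroxyl group.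

In this class one molecule passes through the saddle point; level, geometries and harmonic frequencies: B3LYP-D3(BJ)/def2-SVP; an ideal gas, 298.15 K, 1 atm; barriers count from the minimum at the reactant end of the path. The Gibbs free energy of activation is the electronic barrier plus the changes in zero-point energy and thermal enthalpy, plus the entropy term, which is minus the temperature times the change in entropy. This step's barrier goes from 54.0 kcal/mol in electronic energy to 52.3 kcal/mol in free energy: by -1.7 kcal/mol. Among 46 steps of this class the correction runs from -3.6 kcal/mol to -0.4 kcal/mol in four cases of five, with -1.9 kcal/mol as its median; the step told here lies inside that range. With only the electronic barrier of a further step in hand: take off 1.9 kcal/mol, keep 1.7 kcal/mol as margin; at least four of five counted steps lay inside. Here: 54.0 kcal/mol less 1.9 kcal/mol leaves 52.1 kcal/mol, against 52.3 kcal/mol computed: 0.2 kcal/mol apart, inside the margin.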